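Take the drawing, and look at what sits on the reacting atoms: `[CH3:9][OH:8].C[C:4](C)=[N:7]c1cccc(Cl)c1>>[CH2:9]=[O:8].C[CH:4](C)[NH:7]c1cccc(Cl)c1`. C9 carries H9 and is bonded to O8, and O8 carries H8. C4 carries two methyl groups and a double bond to N7, and N7 carries a chlorinated phenyl ring. What must happen? H9 passes from C9 to C4, and H8 passes from O8 to N7. H9-C4 and H8-N7 form; H9-C9 and O8-H8 break. C9-O8 rises to a double bond, and C4-N7 drops to a single bond.

As drawn, from left to right, this step is an uncatalysed transfer of two hydrogens from an alcohol to an imine.

What would you expect from these structures? The forecaster reasoned that the step should be costly, with two hydrogens on the move in one step. It thought that H9-C9 would be strong and that the two methyl groups would dampen the pull of C4 for a hydride. It assumed that the aryl ring would make N7 a poorer proton acceptor. It reasoned that O8-H8 should change before H9-C9, since the proton move should be easy and a positive charge on N7 should make C4 a better hydride acceptor. The forecaster expected a late transition state, with the carbon-oxygen bond already shortening. The forecaster concluded that two staggered transfers would make a path of two stages.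

Now you follow the path from the reactant end. The level is B3LYP-D3(BJ)/def2-SVP in the gas phase and the energies are given in electronic energy, unless something else is named; a barrier is counted from the complex of the two partners. The charges are IAO charges and the bond orders are of Wiberg's kind, in the IAO basis.

Where does the transition state lie? The transition state comes at 44% of the stretch of the path in which the bonds change. Look at H9 and H8 at that point. At 44% of the stretch of the path in which the bonds change the electronic energy at B3LYP-D3(BJ)/def2-SVP in the gas phase is 31.7 kcal/mol above the complex of the two partners, with H9-C4 at 1.52 Å (bond order 0.32), H8-N7 at 1.11 Å (0.66), H9-C9 at 1.27 Å (0.60), O8-H8 at 1.46 Å (0.23).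

How high is this saddle? The calculation gives a barrier of 38.4 kcal/mol in electronic energy above the complex of the two partners at ωB97M-V/def2-TZVP//B3LYP-D3(BJ)/def2-SVP in the gas phase. The path's own figure is a barrier of 31.7 kcal/mol in electronic energy above the complex of the two partners at B3LYP-D3(BJ)/def2-SVP in the gas phase. The blind forecast of 42.0 kcal/mol for the barrier in electronic energy above the complex of the two partners at B3LYP-D3(BJ)/def2-SVP in the gas phase came out 10.3 kcal/mol too high.

Do O8-H8 and H9-C9 move in step? O8-H8 reaches half of its change at 34% of the stretch of the path in which the bonds change, and H9-C9 reaches half of its change at 50% of that stretch. The blind forecast that O8-H8 would change before H9-C9 along the path holds: along the path H9-C9 lags behind O8-H8. What of the new bond at N7? Along the path H8-N7 changes before H9-C9.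

How do the bonds stand at the saddle? At the transition state, O8-H8 is further along than H9-C9, and H9-C9 and H9-C4 are about equally far along at the transition state. On its position, the blind forecast that the transition state would be late does not hold: judged by how far the bond changes have come at the transition state, 54% on average (under 40% early, over 60% late), the transition state is central; the per cent of the stretch says where it lies on the way, which is another measure.

And the shape of the whole path? The blind forecast that the path would run in two stages does not hold: the path has a single stage.

Now look at H9-C4 and O8-H8 once more. At 94% of the stretch of the path in which the bonds change the electronic energy at B3LYP-D3(BJ)/def2-SVP in the gas phase is 15.7 kcal/mol above the complex of the two partners, with H9-C4 at 1.12 Å (bond order 0.83), H8-N7 at 1.02 Å (0.86), H9-C9 at 1.79 Å (0.09), O8-H8 at 1.90 Å (0.04). The point at 94% of that stretch is not the path's end: its energy stands 14.4 kcal/mol above the minimum at the product end of the path. The calculation finds a reaction energy in electronic energy between the minima at the two ends of the path at B3LYP-D3(BJ)/def2-SVP in the gas phase that comes to 1.3 kcal/mol.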